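On seeing the structures, the forecaster thought of a cycloaddition of a ring diene across a carbonyl group. As drawn, partner A is `COC(=O)[C:9]1=[CH:2][CH:8]=[CH:6]C1`, which bears C2, C6, C8 and C9, and partner B is `[O:4]=[CH:3]C(F)(F)F`, which bears C3 and O4. Partner A is a five-membered carbon ring in which C9, C2, C8 and C6 stand in a row, with a methyl ester group on C9 and a hydrogen on C6. Partner B is an aldehyde whose carbonyl carbon C3 bears a trifluoromethyl group. Two bonds form, C6-C3 and C9-O4, and the reacting atoms make a ring of six atoms at the endo transition state. The product is bicyclic, and C9 has no hydrogen in it.

The forecaster reasoned that the ester group should make the diene a weaker nucleophile, and that this would work against the flow of electrons toward the aldehyde. It reasoned that the trifluoromethyl group would make C3 strongly electrophilic. The two effects were expected to cancel in part. A further cost in free energy was expected from the joining of two molecules into one. From these points the forecaster inferred its value for the barrier.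

For the geometry, the forecaster argued that C6 would carry the greater share of the donating orbital, and that C3 would be the atom that accepts. The carbon-carbon contact was therefore expected to be the tighter of the two at the saddle point. The forecaster thought that the approach of O4 would be slowed, since C9 was expected to become quaternary while still conjugated with the ester. With one contact expected to be advanced and the other still long, the forecaster judged that the transition state would be central.

The geometry comes before the energies. The optimised saddle point has a single imaginary frequency of 429i cm-1, and the path runs in one stage. Its carbon-carbon contact appears as C6-C3 measuring 1.90 Å at the transition state, against C6-C3 measuring 1.56 Å at the product end of the path. The blind forecast of 2.05 Å for C6-C3 at the transition state was 0.15 Å too long, which counts as a hit. On the oxygen side the same structure has C9-O4 measuring 2.16 Å, to be set beside C9-O4 measuring 1.48 Å at the product end of the path. The blind forecast of 2.45 Å for C9-O4 at the transition state was 0.29 Å too long.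

How far each bond has come is a matter of bond orders, and here by bond order is meant the Wiberg bond order in the IAO basis, by charge the IAO charge, at B3LYP-D3(BJ)/def2-SVP. In these terms the bond order of C9-O4 at the transition state, 0.27, is smaller than that of C6-C3, 0.54. Expressed as progress, C6-C3 has made 56% of its change in bond order at the transition state, while C9-O4 has made 31% of its change in bond order. The motion along the imaginary mode is shared between the two contacts: C6-C3 makes up 72% of the stretching of the two forming bonds in the imaginary mode. The calculation also assigns a synchronicity of 0.71 at the transition state. For the pair as a whole, the two forming bonds have made 43% of their change in bond order on average at the transition state. As to the place of the saddle point on the path, the blind forecast that the transition state would be central holds: the transition state is central.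

Charge moves between the two molecules as they meet: partner A has given up 0.32 e of charge at the transition state. The frontier orbitals point the same way, because the gap from the HOMO of partner B to the LUMO of partner A at B3LYP-D3(BJ)/def2-SVP, 6.6 eV, is larger than the gap from the HOMO of partner A to the LUMO of partner B at B3LYP-D3(BJ)/def2-SVP, 4.3 eV.

What remains is the height of the saddle point. For the energies, barriers are counted from the separated molecules; unless something else is named they are given in free energy (harmonic, 1 M), in the gas phase, at ωB97M-V/def2-TZVP//B3LYP-D3(BJ)/def2-SVP. The cost of bending each molecule into its shape at the saddle point can be stated separately, and the electronic distortion energy of partner A at B3LYP-D3(BJ)/def2-SVP in the gas phase, 21.6 kcal/mol, is larger than that of partner B, 17.4 kcal/mol. Against these costs stands an electronic interaction energy of -29.4 kcal/mol between the two distorted partners at the transition state at B3LYP-D3(BJ)/def2-SVP in the gas phase. The result at the level of the geometry is a barrier in electronic energy above the separated molecules at B3LYP-D3(BJ)/def2-SVP in the gas phase that comes to 9.5 kcal/mol. Across the whole step the calculation finds a reaction energy in free energy (harmonic, 1 M) between the separate, relaxed molecules of the two sides at ωB97M-V/def2-TZVP//B3LYP-D3(BJ)/def2-SVP in the gas phase that comes to 2.0 kcal/mol. With the thermal terms included, the climb is a barrier in free energy (harmonic, 1 M) above the separated molecules at ωB97M-V/def2-TZVP//B3LYP-D3(BJ)/def2-SVP in the gas phase that comes to 27.4 kcal/mol. The blind forecast of 27.0 kcal/mol for the barrier in free energy (harmonic, 1 M) above the separated molecules at ωB97M-V/def2-TZVP//B3LYP-D3(BJ)/def2-SVP in the gas phase was 0.4 kcal/mol too low, which counts as a hit.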